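Start with what is on the page. `[CH:3]#[N+:8][NH-:7]` is a chain of three heavy atoms: C3 at one end with one hydrogen, N8 in the middle with none, N7 at the other end with one hydrogen. Formal charges: plus on N8, minus on N7. C3 and N8 are drawn with a triple bond. The other molecule, `[CH2:9]=[CH:2]C(=O)OC`, has a carbon-carbon double bond between C2 and C9. C2 bears the ester group and one hydrogen; C9 is a methylene end. Either end of the chain can reach either end of the alkene, and that is the fork.

The substituted carbon at nitrogen path is `[CH:3]#[N+:8][NH-:7].COC(=O)[CH:2]=[CH2:9]>>COC(=O)[C@@H:2]1[NH:7][N:8]=[CH:3][CH2:9]1`. Here C3-C9 and N7-C2 form, and the ester-bearing C2 ends up bonded to N7 in `COC(=O)[C@H]1CC=NN1`. The substituted carbon at carbon path is `[CH:3]#[N+:8][NH-:7].COC(=O)[CH:2]=[CH2:9]>>COC(=O)[C@H:2]1[CH:3]=[N:8][NH:7][CH2:9]1`. Here C3-C2 and N7-C9 form, and C2 ends up bonded to C3 in `COC(=O)[C@H:2]1[CH:3]=[N:8][NH:7][CH2:9]1`. Each product has the same five ring atoms: C2, C9, C3, N8 and N7. On both paths C9-C2 drops to a single bond and C3-N8 drops to a double bond.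

What might the structures alone suggest about the fork? The forecaster reasoned that the chain would be the electron-rich partner and that its filled frontier orbital would do most of the work with the empty orbital of the alkene. The forecaster thought that the filled orbital would have its largest lobe on C3 and that the empty one would be concentrated on C9. The forecaster argued that pairing those two lobes would put C2 next to N7. It reasoned that the ester group on C2 would cost less beside N7 than beside C3, since N7 would carry only a hydrogen and would approach through a looser forming bond. The forecaster expected that the path forming N7-C2 and C3-C9 would have the lower barrier.

Unless something else is named, an energy here is an electronic energy at ωB97M-V/def2-TZVP on geometries from B3LYP-D3(BJ)/def2-SVP in the gas phase, and a barrier is counted from the separated molecules. The blind forecast that the substituted carbon at nitrogen path would have the lower barrier does not hold: the barrier in electronic energy above the separated molecules at ωB97M-V/def2-TZVP//B3LYP-D3(BJ)/def2-SVP in the gas phase on the substituted carbon at nitrogen path, 3.0 kcal/mol, and that on the substituted carbon at carbon path, 3.5 kcal/mol, are about the same.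

Now each saddle point. On both paths the reacting atoms form a ring of five atoms, and in both transition states the ester carbonyl group is s-cis to the reacting C2-C9 double bond. Looking at the forming bonds, the optimised structure has lengths of 2.26 Å for C3-C9 and 2.52 Å for N7-C2 at the transition state of the substituted carbon at nitrogen path. Swapping which alkene carbon goes to which end of the chain, the calculation finds lengths of 2.39 Å for C3-C2 and 2.28 Å for N7-C9 at the transition state of the substituted carbon at carbon path.

Now the barriers side by side: the barrier in electronic energy above the separated molecules at ωB97M-V/def2-TZVP//B3LYP-D3(BJ)/def2-SVP in the gas phase of the substituted carbon at carbon path and that of the substituted carbon at nitrogen path lie 0.5 kcal/mol apart, which counts as about the same. The substituted carbon at nitrogen path and the substituted carbon at carbon path lie too close to name a winner.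

What can be said of the two saddle points next to each other? Convention for what comes next: charges are IAO charges and bond orders are Wiberg bond orders in the IAO basis, at B3LYP-D3(BJ)/def2-SVP. As for position along the path, the transition state is early in both paths. At the ends of the chain, the two paths are about the same in the charge on C3 and the charge on N7, all at the transition state. The alkene carbons are the place to look next. The optimised structure there carries a charge of -0.26 e on C9 at the transition state of the substituted carbon at nitrogen path and a charge of -0.20 e on C2. With the regiochemistry swapped, the same two atoms carry a charge of -0.24 e on C9 at the transition state of the substituted carbon at carbon path and a charge of -0.22 e on C2.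

Then the barriers once more, now from the geometry method alone: the barrier in electronic energy above the separated molecules at B3LYP-D3(BJ)/def2-SVP in the gas phase on the substituted carbon at nitrogen path, -0.3 kcal/mol, and that on the substituted carbon at carbon path, 0.5 kcal/mol, are about the same. Last, the two products: the reaction energy in electronic energy between the separate, relaxed molecules of the two sides at ωB97M-V/def2-TZVP//B3LYP-D3(BJ)/def2-SVP in the gas phase on the substituted carbon at carbon path, -66.2 kcal/mol, is higher than that on the substituted carbon at nitrogen path, -67.8 kcal/mol.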